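`[CH2:1]=[S+:2][O-:8].C/[CH:6]=[CH:9]\c1ccncc1`

Trust the drawing for what it shows, and for nothing else. On one side stand three linked atoms: a methylene end C1, carrying two hydrogens and double-bonded to S2, which bears a formal positive charge, and O8, bonded to S2 and bearing a formal negative charge. On the other side stands an alkene, with C6 double-bonded to C9. C6 carries a methyl group and a hydrogen. C9 carries a hydrogen and a pyridine ring, joined through the ring carbon opposite the nitrogen. The whole change as drawn is `[CH2:1]=[S+:2][O-:8].C/[CH:6]=[CH:9]\c1ccncc1>>C[C@@H:6]1[O:8][S:2][CH2:1][C@@H:9]1c1ccncc1`.

Read the right-hand side atom by atom. C1 is now bonded to C9, O8 is bonded to C6, and S2 keeps its links to C1 and O8. The drawn product holds a five-membered ring of C6, O8, S2, C1 and C9, with the methyl group on C6 and the pyridine ring on C9. Two bonds form, C1-C9 and O8-C6. C1-S2 drops to a single bond, and C9-C6 drops to a single bond. The formal charges on S2 and O8 are gone from the drawing.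

As drawn, from left to right, this step is a 1,3-dipolar cycloaddition of a sulfine (a thiocarbonyl oxide) to an alkene.

The drawing stops there; heights and distances have to come from the calculation. What follows is electronic energy at B3LYP-D3(BJ)/def2-SVP in the gas phase wherever nothing else is named, with each barrier counted from the complex of the two partners. By bond order is meant the Wiberg bond order in the IAO basis, by charge the IAO charge.

How far apart do C1 and C9 stand on the path, and O8 and C6? At 25% of the stretch of the path in which the bonds change the electronic energy at B3LYP-D3(BJ)/def2-SVP in the gas phase is 14.5 kcal/mol above the complex of the two partners, with C1-C9 at 2.48 Å (bond order 0.15), O8-C6 at 2.33 Å (0.15).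

Where on the path does the transition state lie? The transition state comes at 45% of the stretch of the path in which the bonds change. And how does that place rate against the bond changes themselves? Judged by how far the bond changes have come, the transition state is early. There the reacting atoms form a ring of five atoms, and the shape is exo.

How high is this saddle point, and can one figure be trusted alone? The step carries a barrier in electronic energy above the complex of the two partners at B3LYP-D3(BJ)/def2-SVP in the gas phase that comes to 18.4 kcal/mol. Beside it stands a barrier in electronic energy above the complex of the two partners at ωB97M-V/def2-TZVP//B3LYP-D3(BJ)/def2-SVP in the gas phase that comes to 25.4 kcal/mol.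

The path has a single stage.

Look again at the labelled atoms: how far apart are C1 and C9 now, and O8 and C6? At 49% of the stretch of the path in which the bonds change the electronic energy at B3LYP-D3(BJ)/def2-SVP in the gas phase is 18.2 kcal/mol above the complex of the two partners, with C1-C9 at 2.18 Å (bond order 0.43), O8-C6 at 2.11 Å (0.38).

The point at 49% of that stretch is not the path's end: its energy stands 54.9 kcal/mol above the minimum at the product end of the path. The calculation finds a -36.7 kcal/mol reaction energy in electronic energy between the minima at the two ends of the path at B3LYP-D3(BJ)/def2-SVP in the gas phase. A basis as small as def2-SVP describes oxidised sulfur poorly. On the same geometries the more reliable ωB97M-V/def2-TZVP gives this step a reaction energy of -32.3 kcal/mol.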